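The groups on and next to the reacting atoms can be read off the structures as drawn: `O=c1o[cH:8][c:2](C(F)(F)F)[cH:4][cH:7]1.COB(OC)[C:3]#[CH:9]>>COB(OC)[C:3]1=[CH:9][C@@H:7]2C(=O)O[C@H:8]1[C:2](C(F)(F)F)=[CH:4]2`. The step drawn here, read from left to right, is a Diels-Alder reaction of a 2-pyrone with an alkyne.

In the pyrone `O=c1[cH:7][cH:4][c:2](C(F)(F)F)[cH:8]o1`, the six-membered ring holds five carbons and one oxygen. The carbonyl carbon and the ring oxygen stand side by side, and the other four ring atoms make up the chain C7, C4, C2, C8. C8 bears one hydrogen and is bonded to the ring oxygen, while C7 bears one hydrogen and is bonded to the carbonyl carbon. Between these two end atoms, C4 bears a hydrogen and C2 bears the trifluoromethyl group, which therefore sits on the direct neighbour of C8. The chain is drawn with double bonds at C2-C8 and C7-C4, joined by the single bond C4-C2.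

The alkyne `[CH:9]#[C:3]B(OC)OC` has its triple bond between C9 and C3. C9 bears one hydrogen, and C3 bears a boron atom that carries two methoxy groups.

Two bonds form. C7-C9 joins the ring carbon beside the carbonyl carbon to the alkyne carbon that bears hydrogen, and C8-C3 joins the ring carbon beside the ring oxygen to the alkyne carbon that bears boron. C2-C8 drops to a single bond, C7-C4 drops to a single bond, and C4-C2 rises to a double bond. C9-C3, triple in the alkyne, is a double bond in the product.

New in `COB(OC)[C:3]1=[CH:9][C@H:7]2[CH:4]=[C:2](C(F)(F)F)[C@@H:8]1OC2=O` is a six-membered carbon ring, which makes the skeleton bicyclic: C7 and C8 are now linked by three bridges of two atoms each, one of them the carbonyl carbon and ring oxygen.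

In this class two molecules meet at the saddle point; level, geometries and harmonic frequencies: B3LYP-D3(BJ)/def2-SVP, gas phase; both barriers count from the separated molecules. Added here is the change in zero-point energy, the energy that a molecule's vibrations keep even at absolute zero. This reaction's barrier: 14.3 kcal/mol in electronic energy, 15.2 kcal/mol with zero-point energy; the correction is +0.9 kcal/mol. 157 reactions of the class are counted: their median correction is +0.7 kcal/mol, and four of five run from +0.5 kcal/mol to +1.0 kcal/mol. What to try on a further reaction of the class: add 0.7 kcal/mol, allow a margin of 0.3 kcal/mol; at least four cases in five stayed inside that. This reaction's own sum, 15.0 kcal/mol, misses the computed 15.2 kcal/mol by 0.2 kcal/mol: inside the margin.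

How often such an estimate holds was counted on some computed cases of the class; for further cases it may hold less often.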